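Which bonds have to be made and broken in `C[C:1]#[N+:8][C-:2](Cl)[C:7](C)=[O:6]>>C[c:1]1[n:8][c:2](Cl)[c:7](C)[o:6]1`?

The step drawn here, read from left to right, is a ring closure of a C-acyl nitrile ylide to an oxazole.

C1-O6 forms as the one new bond, and no bond breaks.

What is the reactant? It is an open chain. C1 bears a methyl group and is drawn triple-bonded to N8, which carries a formal positive charge. N8 is joined to C2, which carries a formal negative charge and a chlorine atom. C2 is joined to C7, and C7 bears a second methyl group and a double bond to O6.

What is the product? It is a neutral five-membered ring of one oxygen, one nitrogen and three carbons.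

How do the drawn bonds differ in that ring? C7-O6 drops to a single bond. C2-C7 rises to a double bond. C1-N8, triple on the reactant side, is double in the ring.

One set of geometries, optimised at B3LYP-D3(BJ)/def2-SVP, serves both levels; the comparison is of electronic energies in the gas phase; a reaction energy is the difference between the reactant and the product, each at its lowest located minimum.

From B3LYP-D3(BJ)/def2-SVP to B3LYP-D3(BJ)/def2-TZVP this step's reaction energy goes from -42.9 kcal/mol to -41.0 kcal/mol: the reaction energy shifts by +1.9 kcal/mol.

Among the 54 steps counted for this class, the shift has a median of +2.3 kcal/mol, eight of ten from +1.6 kcal/mol to +3.0 kcal/mol; this step, one of those counted, lies inside that span.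

Given a further step of the class, the estimate of the reaction energy at B3LYP-D3(BJ)/def2-TZVP is the value at B3LYP-D3(BJ)/def2-SVP plus 2.3 kcal/mol, usually to within 0.7 kcal/mol, that span's farthest reach from its median; what the margin covers is the shift's spread among the counted steps, not the error of either level.

Applied to this step, the rule turns -42.9 kcal/mol into -40.6 kcal/mol (plus 2.3 kcal/mol); the calculation at B3LYP-D3(BJ)/def2-TZVP has -41.0 kcal/mol, a gap of 0.4 kcal/mol, inside the margin; taken over unchanged, the value at B3LYP-D3(BJ)/def2-SVP would lie 1.9 kcal/mol from the one at B3LYP-D3(BJ)/def2-TZVP.

How often such an estimate holds was counted on some computed cases of the class; for further cases it may hold less often.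

This step's reaction energy is better taken from ωB97M-V/def2-TZVP, which on the same geometries gives -51.3 kcal/mol.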